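`C[C:2](=[O:9])[SiH2:4]c1ccco1`

Let us start with what sits around the reacting atoms. C2 carries a methyl group and a double bond to O9, and it is bonded to Si4. Si4 carries two hydrogens and a furan ring, joined through the ring carbon next to the ring oxygen. We write the step on the board as `C[C:2](=[O:9])[SiH2:4]c1ccco1>>C[C:2][O:9][SiH2:4]c1ccco1`.

The step drawn here, read from left to right, is a 1,2-shift of silicon from carbon to oxygen in an acylsilane.

Reading the two sides, Si4-O9 forms, Si4-C2 breaks, and C2-O9 drops to a single bond. C2 ends up bonded to the methyl carbon and O9 alone.

What should that cost? The forecaster reasoned that silicon gains a stronger bond to O9 than the one it gives up to C2. The forecaster argued that the step also destroys a carbonyl pi bond and creates a divalent carbon. It thought the oxygen lone pair should help C2, but a carbene should remain far less stable than a ketone. Overall one would expect an uphill step. The forecaster pictured silicon bridging C2 and O9 at the saddle point. It reasoned that silicon is comfortable in such a bridge, so the barrier should stand only a short way above the product.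

How high is that saddle point? We need one convention first: unless something else is named, an energy here is an electronic energy at ωB97M-V/def2-TZVP on geometries from B3LYP-D3(BJ)/def2-SVP in the gas phase, and a barrier is counted from the reactant at its lowest located minimum. For our step the calculation gives a barrier of 28.0 kcal/mol in electronic energy above the reactant at its lowest located minimum at ωB97M-V/def2-TZVP//B3LYP-D3(BJ)/def2-SVP in the gas phase.

The blind forecast of 31.0 kcal/mol for the barrier in electronic energy above the reactant at its lowest located minimum at ωB97M-V/def2-TZVP//B3LYP-D3(BJ)/def2-SVP in the gas phase came out 3.0 kcal/mol too high.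

Now we walk through the kinds of energy. The first stop is a barrier of 27.4 kcal/mol in electronic energy with zero-point energy above the reactant at its lowest located minimum at ωB97M-V/def2-TZVP//B3LYP-D3(BJ)/def2-SVP in the gas phase. Enthalpy comes next, with a barrier of 26.9 kcal/mol in enthalpy above the reactant at its lowest located minimum at ωB97M-V/def2-TZVP//B3LYP-D3(BJ)/def2-SVP in the gas phase.

The free energy of activation is the difference in free energy between the saddle point and the reactant, the quantity that goes into a rate constant. Here we write down a barrier of 28.1 kcal/mol in free energy (harmonic, 1 atm) above the reactant at its lowest located minimum at ωB97M-V/def2-TZVP//B3LYP-D3(BJ)/def2-SVP in the gas phase. The low modes give us a barrier of 27.7 kcal/mol in free energy (low modes after Grimme, 1 atm) above the reactant at its lowest located minimum at ωB97M-V/def2-TZVP//B3LYP-D3(BJ)/def2-SVP in the gas phase. The standard state comes at the end of this walk, where we have a barrier of 28.1 kcal/mol in free energy (harmonic, 1 M) above the reactant at its lowest located minimum at ωB97M-V/def2-TZVP//B3LYP-D3(BJ)/def2-SVP in the gas phase and a barrier of 27.7 kcal/mol in free energy (low modes after Grimme, 1 M) above the reactant at its lowest located minimum at ωB97M-V/def2-TZVP//B3LYP-D3(BJ)/def2-SVP in the gas phase.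

What does the method do to this same saddle point? Keeping the structures of the saddle point and of the minima on both sides as B3LYP-D3(BJ)/def2-SVP gave them, the barrier in electronic energy above the reactant at its lowest located minimum in the gas phase is 35.2 kcal/mol at B3LYP-D3(BJ)/def2-SVP, 33.4 kcal/mol at B3LYP-D3(BJ)/6-31G(d), 31.1 kcal/mol at PBE0-D3(BJ)/def2-TZVP and 28.0 kcal/mol at ωB97M-V/def2-TZVP. We mark two of those gaps on the board. Going from B3LYP-D3(BJ)/def2-SVP to B3LYP-D3(BJ)/6-31G(d)//B3LYP-D3(BJ)/def2-SVP, in electronic energy in the gas phase, lowers the barrier, counted from the reactant at its lowest located minimum, by 1.8 kcal/mol. Likewise, going from B3LYP-D3(BJ)/def2-SVP to PBE0-D3(BJ)/def2-TZVP//B3LYP-D3(BJ)/def2-SVP, in electronic energy in the gas phase, lowers the barrier, counted from the reactant at its lowest located minimum, by 4.1 kcal/mol.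

Then we surround the molecule with a continuum. For acetonitrile, going from the gas phase to a conductor-like polarizable continuum model of acetonitrile at B3LYP-D3(BJ)/def2-SVP, in electronic energy, moves the barrier, counted from the reactant at its lowest located minimum, by 0.8 kcal/mol, which counts as about the same, and going from the gas phase to the SMD (solvation model based on density) continuum model of acetonitrile at B3LYP-D3(BJ)/def2-SVP, in electronic energy, moves the barrier, counted from the reactant at its lowest located minimum, by 0.6 kcal/mol, which counts as about the same. For toluene, going from the gas phase to a conductor-like polarizable continuum model of toluene at B3LYP-D3(BJ)/def2-SVP, in electronic energy, moves the barrier, counted from the reactant at its lowest located minimum, by 0.4 kcal/mol, which counts as about the same, and going from the gas phase to the SMD (solvation model based on density) continuum model of toluene at B3LYP-D3(BJ)/def2-SVP, in electronic energy, moves the barrier, counted from the reactant at its lowest located minimum, by 0.6 kcal/mol, which counts as about the same.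

Where does the step lead? The path closes with a reaction energy in electronic energy between the minima at the two ends of the path at ωB97M-V/def2-TZVP//B3LYP-D3(BJ)/def2-SVP in the gas phase that comes to 27.1 kcal/mol. The board also carries a reaction energy in electronic energy between the minima at the two ends of the path at B3LYP-D3(BJ)/def2-SVP in the gas phase that comes to 33.4 kcal/mol. We also note a reaction energy in electronic energy between the separate, relaxed molecules of the two sides at ωB97M-V/def2-TZVP//B3LYP-D3(BJ)/def2-SVP in the gas phase that comes to 27.1 kcal/mol.

The blind forecast of 22.0 kcal/mol for the reaction energy in electronic energy between the separate, relaxed molecules of the two sides at ωB97M-V/def2-TZVP//B3LYP-D3(BJ)/def2-SVP in the gas phase came out 5.1 kcal/mol too low.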